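Here is the drawing, read for what sits around the reacting atoms: `O=c1c2c(cc(OC)c(OC)c2)occ1-c1cc([c:4](c(c1)Cl)[O-:3])Cl.C[CH2:9][Br:7]>>O(c1cc2occ(-c3cc([c:4]([O:3][CH2:9]C)c(c3)Cl)Cl)c(=O)c2cc1OC)C.[Br-:7]`. On the left, O3 carries the negative charge and sits on ring carbon C4, and each of the two ring carbons next to C4 bears a chlorine. In the bromoethane, C9 is a methylene carbon that carries Br7 and a methyl group. On the right, O3 carries an ethyl group, both chlorines remain on the ring, and bromide stands alone as an ion.

The drawing shows a displacement of halide from an alkyl halide by an aryloxide.

The O3-C9 bond forms and C9-Br7 breaks in the same step.

The forecaster reasoned that the two chlorines and the far ring system would spread the charge on O3 and make it a weak nucleophile. The forecaster argued that a poor nucleophile would need the leaving group to depart substantially before it binds firmly. The forecaster pictured C9-Br7 clearly stretched at the transition state and O3-C9 longer there than in the product. For the height of the step, the forecaster reasoned that attraction between the anion and the bromoethane should offset much of the intrinsic barrier. It reasoned that bringing two molecules into one should cost free energy on top.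

Now the geometry. The computation shows C9-Br7 of length 1.98 Å at the path's start and O3-C9 measuring 1.46 Å at the product end of the path. Against those stand 2.01 Å for O3-C9 and 2.50 Å for C9-Br7 at the saddle.

The forecast of 2.00 Å for O3-C9 came out 0.01 Å too short.

On the leaving side, the forecast of 2.40 Å for C9-Br7 was 0.10 Å too short.

Charges and Wiberg bond orders were computed with GFN2-xTB.

Around O3 and C9 the optimised structure has a bond order of 0.31 for O3-C9 at the saddle, a bond order of 0.50 for C9-Br7 and a bond order of 1.34 for C4-O3.

Which partner gives electrons? The substrate has given up charge at the saddle point, and the bromoethane has taken up charge at the saddle point.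

How high is the step, and where does it finish? The zero is the separated molecules, in gas-phase free energy (low modes treated after Grimme, at 298 K and 1 atm), unless noted.

Geometries and energies were taken from OrbMol v2, a neural network potential.

For this displacement the calculation arrives at a barrier that comes to 18.7 kcal/mol. A single starting conformer stands behind the barrier.

The blind forecast of 18.0 kcal/mol for the barrier ended up 0.7 kcal/mol too low.

Last comes a reaction energy that comes to -1.2 kcal/mol between the separated, relaxed molecules of the two sides. The potential approximates ωB97M-V with def2-TZVPD.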